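On seeing `CC=O` and `C#CCC` side by side, the forecaster pictured a cyclic coupling in which two hydrogens would leave as a pair. The labelled reaction is `C[CH:6]=O.C[CH2:4][C:9]#[CH:8]>>C[C:6](=O)[CH:8]=[C:9]=[CH:4]C.[H][H]`. The changes can be read off the drawn structures. C6-H6 breaks on the aldehyde carbon, and C4-H4 breaks on the carbon next to the triple bond. H4-H6 forms and gives `[H][H]`, while C8-C6 forms and ties the alkyne terminus to the acyl carbon of `C[CH:4]=[C:9]=[CH:8][C:6](C)=O`. In the reactant C9 and C8 share a triple bond; in the product C9 carries two double bonds, one to C8 and one to C4. The six reacting atoms H4, C4, C9, C8, C6 and H6 close a ring at the saddle point.

The forecaster reasoned that two carbon-hydrogen bonds would have to stretch a long distance before the two new bonds could repay anything. It reasoned that the bond on C4 should be somewhat weakened by the neighbouring triple bond and by the methyl group, and that the aldehyde bond should be moderately weak as well. Neither bond was thought to offer a cheap means of loosening, so a very large barrier was expected. The forecaster argued that the polarised carbonyl carbon should help the carbon-carbon bond formation, but that this help would not extend to the hydrogen transfer. The forecaster judged that the trade of bonds would cost energy overall, so that the transition state should be late. Both carbon-hydrogen bonds were therefore expected to be strongly stretched there. The forecaster thought that the aldehyde bond would be the slightly longer of the two, because C6 would also have to rehybridise to accept C8.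

Bond orders (Wiberg, IAO basis) and IAO charges are ours, at B3LYP-D3(BJ)/def2-SVP on the geometries of the RGD1 data set. The saddle point and the energies are that set's own: electronic energies at B3LYP-D3/TZVP in the gas phase, each side as the set optimised it, each molecule on its own. The set assigned the saddle point to this reaction with a trained classifier, and it reports no path followed from it at a DFT level.

The geometry of the six-membered ring comes next. The calculation gives H4-H6 at 0.99 Å and C8-C6 at 1.80 Å and C6-H6 at 1.38 Å and C4-H4 at 1.47 Å at the transition state. On the two breaking bonds: C4-H4 at the transition state, 1.47 Å, is longer than C6-H6, 1.38 Å. The forecast that the aldehyde bond would be the longer of the two does not hold. The bond orders put the same ring in another measure. On the breaking pair, the bond order of C6-H6 at the transition state, 0.48, is larger than that of C4-H4, 0.39; on the forming pair, the bond order of C8-C6 at the transition state, 0.60, is larger than that of H4-H6, 0.40. The carbon skeleton between C4 and C8 shows a C9-C8 bond order of 2.23 at the transition state and a C4-C9 bond order of 1.44. How far has each bond come between the reactant picture and the product picture? For the carbon-carbon bond and the dihydrogen bond, C8-C6 stands at 64% of its change in bond order at the transition state, and H4-H6 stands at 40% of its change in bond order. For the bonds to hydrogen, C6-H6 stands at 47% of its change in bond order, and C4-H4 stands at 58% of its change in bond order. As an average, the four forming and breaking bonds have made 52% of their change in bond order on average, and the calculation gives a synchronicity of 0.89 at the transition state. The charges on the two hydrogens are -0.02 e on H6 at the transition state and 0.12 e on H4. The two carbons that join carry 0.31 e on C6 and -0.23 e on C8.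

The energies answer the remaining question, how high the saddle point stands. The calculation gives a 60.4 kcal/mol barrier above the separate reactants. For the balance between the two sides it gives a reaction energy that comes to -0.1 kcal/mol. The back reaction, in which dihydrogen adds to the allenyl ketone, has a 60.4 kcal/mol reverse barrier above the separate products.

The verdicts go item by item. On the height: the blind forecast of 78.0 kcal/mol for the barrier was 17.6 kcal/mol too high. On the position of the saddle point: the blind forecast that the transition state would be late does not hold: the transition state is central. On the aldehyde bond: the blind forecast of 1.55 Å for C6-H6 at the transition state was 0.17 Å too long. On the bond at C4: the forecast of 1.48 Å for C4-H4 was 0.01 Å too long, which counts as a hit.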